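How far can the median of a class stand in for one of its members? I want to test that on a single case, and I begin with the drawings alone.

The reactant is `N/[N:4]=[CH:7]\[C:5](N)(O)[OH:9]`. I read it atom by atom. N4 carries an amino group and is drawn with a double bond to C7. C7 is joined to C5. C5 holds an amino group and two hydroxyl groups, and one of these is O9. The product is `N[N:4]1[CH:7]([OH:9])[C:5]1(N)O`. Now N4, C7 and C5 make a ring of three atoms as drawn. O9 has left C5 and stands on C7.

I list the changes. C5-N4 forms. C7-O9 forms. C5-O9 breaks. C7-N4 drops to a single bond. Two bonds form and one breaks. The reacting atoms N4, C7, C5 and O9 form a ring of four atoms at the transition state. That is the case as the structures give it.

Next I need a set of relatives to lean on. What joins them, and how many are counted?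

The class is defined by the bonds that form, break and change their bond order (C5-N4 and C7-O9 form, C5-O9 breaks, and C7-N4 changes its bond order), by one reactant molecule and by the RGD1 data set, computed anew at B3LYP-D3(BJ)/def2-SVP; nothing else is shared by rule. The numbers of the class are counted over 47 of the reactions of this class from the RGD1 data set that we have computed anew, each with a path of our own that joins its two ends.

Before I take an energy I fix the convention: unless something else is named, an energy here is an electronic energy at ωB97M-V/def2-TZVP on geometries from B3LYP-D3(BJ)/def2-SVP in the gas phase, and a barrier is counted from the minimum at the reactant end of the path.

Now the anchor. Over these reactions the count yields a median barrier of the class of 63.2 kcal/mol in electronic energy above the minimum at the reactant end of the path. How wide is the spread around it? At one end stands a 10th-percentile barrier of the class of 49.1 kcal/mol. At the other end stands a 90th-percentile barrier of the class of 82.3 kcal/mol. I also note a median reaction energy of the class of 21.1 kcal/mol in electronic energy.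

What does the card say for my reaction, and how did that turn out? Here the class card's estimate of 62.8 kcal/mol for the barrier in electronic energy above the minimum at the reactant end of the path at ωB97M-V/def2-TZVP//B3LYP-D3(BJ)/def2-SVP in the gas phase, made without this reaction, came out 9.2 kcal/mol too low. What is the card's own record over its reactions? It carries a mean absolute error of 12.3 kcal/mol for the card's own estimate of the barrier in electronic energy (the median of the other members), each member left out in turn.

Now the case itself, with its own saddle point located. For this reaction the calculation finds a barrier of 72.0 kcal/mol in electronic energy above the minimum at the reactant end of the path at ωB97M-V/def2-TZVP//B3LYP-D3(BJ)/def2-SVP in the gas phase. The two ends of the path are separated by a reaction energy of 22.4 kcal/mol in electronic energy between the minima at the two ends of the path at ωB97M-V/def2-TZVP//B3LYP-D3(BJ)/def2-SVP in the gas phase.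

The lengths remain. I go bond by bond, card and saddle point side by side. For the ring-closing bond, the class card's estimate of 2.18 Å for C5-N4 at the transition state, made without this reaction, came out 0.28 Å too short. The optimised saddle point has C5-N4 measuring 2.46 Å at the transition state. For the bond that takes up the migrating oxygen, the class card's estimate of 1.71 Å for C7-O9 at the transition state, made without this reaction, came out 0.02 Å too short, and the structure itself has C7-O9 measuring 1.73 Å at the transition state. For the bond that lets the oxygen go, the class card's estimate of 2.17 Å for C5-O9 at the transition state, made without this reaction, came out 0.08 Å too short, beside C5-O9 measuring 2.25 Å at the transition state.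

How do the two oxygen contacts stand to one another? In the computed geometry C5-O9 at the transition state, 2.25 Å, is longer than C7-O9, 1.73 Å.

Lengths of different bonds do not tell me directly how far a bond has come. For that I turn to bond orders: the bond orders are of Wiberg's kind, in the IAO basis, at B3LYP-D3(BJ)/def2-SVP. Which of the two new bonds has come further? By that measure C7-O9 is further along than C5-N4 at the transition state. And where does the breaking bond stand against the oxygen's new one? I find that at the transition state, C7-O9 is less advanced than C5-O9.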